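Bonds to make and break in `[N-:5]=[N+:1]=[O:7].COC[C:9](C)=[CH2:4]>>COC[C@:9]1(C)[N:5]=[N:1][O:7][CH2:4]1`: O7-C4 and N5-C9 form, O7-N1 drops to a single bond, C4-C9 drops to a single bond, and no pair of atoms comes apart. As drawn, from left to right, this step is a 1,3-dipolar cycloaddition of nitrous oxide to an alkene. Nitrous oxide, `[N-:5]=[N+:1]=[O:7]`, is a three-atom chain with O7 at one end, N5 at the other bearing the formal minus charge, and N1 in the centre bearing the formal plus charge. The alkene, `[CH2:4]=[C:9](C)COC`, has two unlike ends: C4 is a bare methylene carrying two hydrogens, and C9 carries a methyl group and a methoxymethyl group. New in `COC[C@@:9]1(C)[CH2:4][O:7][N:1]=[N:5]1` is a neutral five-membered ring holding a nitrogen-nitrogen double bond: C4 now bears O7, and C9, a stereocentre, bears N5 beside its two groups. On geometries from B3LYP-D3(BJ)/def2-SVP throughout: electronic energies in the gas phase, with barriers from the separated molecules. The barrier of this step: 29.6 kcal/mol at B3LYP/def2-SVP; 24.3 kcal/mol at B3LYP-D3(BJ)/def2-SVP; the move, -5.3 kcal/mol. The median move among 284 steps of its class computed alike is -5.6 kcal/mol; between -6.5 kcal/mol and -4.7 kcal/mol fall eight of ten moves: this step lies inside that span. What carries over to a next step computed alike is the barrier at B3LYP/def2-SVP plus the class's median, with an allowance of 0.9 kcal/mol, as an estimate of the barrier at B3LYP-D3(BJ)/def2-SVP: in the class itself that held for eight of ten or more of the steps. Taken as it is, this step's barrier at B3LYP/def2-SVP misses the one at B3LYP-D3(BJ)/def2-SVP by 5.3 kcal/mol; the sum with the median, 24.0 kcal/mol, is 0.3 kcal/mol off, within the allowance. This step is itself among the 284 steps counted.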